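`O=[C:9]1[CH2:2][C@@H:4](c2ccccc2F)[O:8]1>>O=[C:9]=[CH2:2].Fc1ccccc1[CH:4]=[O:8]`

`CCC[C@H:4]1[CH2:2][C:9](=O)[O:8]1>>CCC[CH:4]=[O:8].O=[C:9]=[CH2:2]`

As drawn, from left to right, either reaction is a [2+2] cycloreversion of a beta-lactone to a ketene and a carbonyl compound.

A single change separates the two structures: the group on C4 is 2-fluorophenyl in the 2-fluorophenyl member and propyl in the propyl member. Each reactant is a four-membered ring of C2, C4, O8 and C9. C2 is a methylene carbon, C9 carries the carbonyl oxygen outside the ring, and C4 carries one hydrogen and the varied group. In both reactions, two ring bonds break, C2-C4 and O8-C9, and no bond forms between atoms that were apart. Of the two ring bonds that remain, C2-C9 rises to a double bond, and C4-O8 rises to a double bond. The varied group is bonded directly to C4, an atom of the breaking bond C2-C4. In the 2-fluorophenyl member, it is attached through a carbon of a benzene ring, and the fluorine stands on the adjacent ring carbon. In the propyl member, it is an unbranched chain of three carbons attached through its end carbon. C2, C9 and the carbonyl oxygen form ketene in both reactions. C4, O8 and the varied group form an aldehyde in both reactions: the aldehyde that carries the 2-fluorophenyl group from the 2-fluorophenyl member, and butanal from the propyl member.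

One set of geometries, from B3LYP-D3(BJ)/def2-SVP, serves both kinds of energy, and the harmonic frequencies come from there too; the zero of both barriers is the reactant at its lowest located minimum; a gap is called only where it is larger than 1.0 kcal/mol; every barrier below is computed at B3LYP-D3(BJ)/def2-SVP in the gas phase; for the free energies every molecule counts as an ideal gas at 1 atm and 298.15 K.

In electronic energy the barrier is 49.8 kcal/mol for the 2-fluorophenyl member and 54.1 kcal/mol for the propyl member; between the two lies a gap of 4.3 kcal/mol, the 2-fluorophenyl member being the lower.

For the 2-fluorophenyl member the barrier in free energy is 46.9 kcal/mol, for the propyl member it is 50.4 kcal/mol; between the two lies a gap of 3.5 kcal/mol, the 2-fluorophenyl member being the lower.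

Going from electronic energy to free energy, the barrier of the 2-fluorophenyl member moves by -2.9 kcal/mol, that of the propyl member by -3.7 kcal/mol: the gap (the propyl member's barrier less the 2-fluorophenyl member's) goes from +4.3 kcal/mol to +3.5 kcal/mol and so moves by 0.8 kcal/mol.

Over 170 counted pairs, made of 138 reactions of this class, by size, the median move is 3.4 kcal/mol for a barrier and 0.5 kcal/mol for a gap, and eight gaps of ten move by 0.8 kcal/mol or less; counted over the 129 pairs whose gap is called in electronic energy: the same order in free energy in 115, the other order in none, too close to call in 14; this pair is among those counted.

Turning to a further pair of the class, the gap in free energy is estimated as the gap in electronic energy, plus or minus 0.8 kcal/mol in eight cases of ten; the barriers themselves move at least twice as far: 3.4 kcal/mol in the median against 0.5 kcal/mol; these numbers leave aside how near the harmonic treatment comes to the truth.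

For this pair the gap's move is 0.8 kcal/mol: within the 0.8 kcal/mol of eight in ten; the pair's order holds: the 2-fluorophenyl member has the lower barrier in electronic energy and in free energy.

How often such an estimate holds was counted on some computed cases of the class; for further cases it may hold less often.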